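Which bonds have to be made and broken in `C[Si](C)(C)C/[N:9]=[CH:8]/[O:3][C:4](C)=O>>C[Si](C)(C)C[N:9]([C:4](C)=O)[CH:8]=[O:3]`, and what stands at each reacting atom? The step drawn here, read from left to right, is a Mumm rearrangement. N9-C4 has to form and O3-C4 has to break. In the reactant O3 links two carbons. One is C8, which carries a hydrogen and a double bond to N9. The other is C4, the carbonyl carbon of an acetyl group, which carries a methyl group and a doubly bonded oxygen. N9 carries a trimethylsilylmethyl group, joined through its methylene carbon. C4 stands on O3 at one end of the three-atom unit O3, C8, N9, and the new bond joins it to N9 at the other end. In the product N9 bears three carbons: C4 of the acetyl group, C8 and the methylene carbon. C8-O3 rises to a double bond and C8-N9 drops to a single bond, and C8 is now a formyl carbon bearing its hydrogen. Both barriers start from the reactant at its lowest located minimum; B3LYP-D3(BJ)/def2-SVP, gas phase, is the level of geometries, harmonic frequencies and energies alike; in this class one molecule passes through the saddle point. The zero-point energy is the vibrational energy left at absolute zero; the saddle point's share less the starting point's is added to the electronic barrier. This step shows 20.6 kcal/mol as electronic barrier and 20.1 kcal/mol with zero-point energy, hence a correction of -0.5 kcal/mol. Four in five of 155 counted steps of the class show a correction from -1.1 kcal/mol to -0.6 kcal/mol, median -0.8 kcal/mol; this step's correction lies over that range. An estimate for a further step of the class: its electronic barrier with 0.8 kcal/mol taken off, give or take 0.3 kcal/mol; at least four counted steps in five bear that out. On this step the rule predicts 19.8 kcal/mol, the calculation finds 20.1 kcal/mol, 0.3 kcal/mol away, inside the margin; the margin is the greater distance from the median to an end of the range, so a step past the end nearer the median may still fall inside it.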